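How far can the median barrier of a class stand in for the barrier of one of its members? The question is put here to a single rearrangement, `C[C@H]1N[C@:2]1(C)[C:1]#[N:7]>>C[C@H]1N[C@:2]1(C)[N+:7]#[C-:1]`. The reactant `C[C@H]1N[C@:2]1(C)[C:1]#[N:7]` is drawn as a three-membered ring of two carbon atoms and one nitrogen atom. One ring carbon, C2, carries a methyl group and a cyano group; the cyano carbon is C1 and the cyano nitrogen is N7. In the product `[C-:1]#[N+:7][C@@:2]1(C)N[C@@H]1C` the ring and its two methyl groups are drawn as they were, but the two-atom unit is turned round: C2 is now attached to N7, which bears a formal positive charge, and C1 is the terminal atom with a formal negative charge. Two bonds change. C2-C1 breaks, and C2-N7 forms. C1 and N7 stay joined throughout, so the reacting atoms C2, C1 and N7 make up a ring of three atoms at the transition state.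

What can be said of the barrier before the case itself is treated? A set of related reactions supplies a starting value, provided it is clear what the set is.

What makes these reactions one class: C2-N7 forms, and C2-C1 breaks; one reactant molecule; the data set of Grambow, Pattanaik and Green, computed anew at B3LYP-D3(BJ)/def2-SVP. Nothing else is shared by rule. The numbers of the class are counted over 49 of the reactions of this class from the data set of Grambow, Pattanaik and Green that we have computed anew, drawn by lot, each with a path of our own that joins its two ends.

An energy needs its convention: barriers are counted from the minimum at the reactant end of the path; unless something else is named they are given in electronic energy, in the gas phase, at ωB97M-V/def2-TZVP//B3LYP-D3(BJ)/def2-SVP. Over the sampled reactions the count yields a median barrier of the class of 58.4 kcal/mol in electronic energy above the minimum at the reactant end of the path. This median is the anchor; it is not this reaction's barrier. Toward the bottom of the distribution stands a 10th-percentile barrier of the class of 50.4 kcal/mol. The same sample has a median reaction energy of the class of 20.3 kcal/mol in electronic energy.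

How does the median serve for the aziridine nitrile? For this reaction, the class card's estimate of 58.4 kcal/mol for the barrier in electronic energy above the minimum at the reactant end of the path at ωB97M-V/def2-TZVP//B3LYP-D3(BJ)/def2-SVP in the gas phase, made without this reaction, came out 3.1 kcal/mol too high. How reliable is such a procedure across the sample? The test by omission returns a mean absolute error of 6.3 kcal/mol for the card's own estimate of the barrier in electronic energy (the median of the other members), each member left out in turn.

Now the case's own energies. The path located for this rearrangement has a barrier of 55.3 kcal/mol in electronic energy above the minimum at the reactant end of the path at ωB97M-V/def2-TZVP//B3LYP-D3(BJ)/def2-SVP in the gas phase. Between reactant and isocyanide product lies a reaction energy of 18.3 kcal/mol in electronic energy between the minima at the two ends of the path at ωB97M-V/def2-TZVP//B3LYP-D3(BJ)/def2-SVP in the gas phase. As to where the saddle point lies on the path, the transition state is central.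

The geometry remains. How long is the breaking bond where the sampled reactions pass their saddle points? The distribution is described by a 10th-percentile C2-C1 length of 1.69 Å at the transition states of the class, a median C2-C1 length of 1.80 Å and a 90th-percentile C2-C1 length of 2.01 Å. Lengths can be carried over to the present case in the same manner as the barrier. For the breaking bond, the class card's estimate of 1.80 Å for C2-C1 at the transition state, made without this reaction, came out 0.01 Å too long. For the forming bond, the class card's estimate of 1.85 Å for C2-N7 at the transition state, made without this reaction, came out exactly right. The optimised saddle point of this reaction itself has 1.85 Å for C2-N7 and 1.79 Å for C2-C1 at the transition state.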